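The first thing to catch the eye in `C[N:6]1[C:2](=[O:5])[C:4](=[O:3])[CH:10]=[C:8]1c1ccc(-c2ncco2)cc1>>C/[N:6]=[C:8](\c1ccc(-c2ncco2)cc1)[CH:10]=[C:4]=[O:3].[C-:2]#[O+:5]` is a five-membered ring with two carbonyl groups side by side, and on the right of the arrow that ring is gone. The step drawn here, read from left to right, is a loss of carbon monoxide from a pyrrole-2,3-dione to an imidoylketene. Reading the drawing atom by atom, C2 is bonded to N6 and C4 and carries O5. Both of those ring bonds break, N6-C2 and C2-C4, and C2 leaves with O5 as carbon monoxide, with C2-O5 rising to a triple bond. In the open chain that remains, N6-C8 rises to a double bond and N6 keeps its methyl group. C10-C8 drops to a single bond and C4-C10 rises to a double bond, so C4 ends up as the ketene carbon with O3 still on it. The phenyl ring with its oxazole stays on C8.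

A forecaster with only these drawings would begin with the two ring bonds. The forecaster reasoned that C2-C4 should be a weak bond between two carbonyl carbons. It expected that bond to be well stretched at the transition state. The forecaster thought N6-C2 should be a strong amide bond with double-bond character from the nitrogen lone pair, and it expected that bond to resist stretching. The forecaster mistook carbon monoxide for a poor leaving group, though this small, stable molecule is generally counted a good one, and reasoned that the products should lie above the reactant in energy. The forecaster concluded that the transition state should be central. It reasoned that this step should demand considerable heating, and that the barrier should reflect the cost of the amide bond.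

Now the optimised structures. The reactant has N6-C2 measuring 1.40 Å at the reactant end of the path, and the saddle point has N6-C2 measuring 2.08 Å at the transition state. The forecast of 1.75 Å for N6-C2 was 0.33 Å too short. Turning to the bond between the two carbonyl carbons, the reactant shows C2-C4 measuring 1.57 Å at the reactant end of the path, and the saddle point shows C2-C4 measuring 2.30 Å at the transition state. The forecast of 2.15 Å for C2-C4 was 0.15 Å too short, which counts as a hit.

For a look at the bonding, the charges are IAO charges and the bond orders are of Wiberg's kind, in the IAO basis, at B3LYP-D3(BJ)/def2-SVP. At the saddle point, the bond order of N6-C2 at the transition state, 0.33, is larger than that of C2-C4, 0.23. In the chain that stays behind, the same structure has an N6-C8 bond order of 1.67 at the transition state, a C4-C10 bond order of 1.52 and a C10-C8 bond order of 1.14. The departing carbonyl shows a C2-O5 bond order of 2.32, and the ketene end has a C4-O3 bond order of 2.00. The leaving carbon has 0.37 e on C2 at the reactant end of the path, set against 0.17 e on C2 at the transition state.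

How far along the path does this structure sit? N6-C2 has made 73% of its change in bond order, and C2-C4 has made 74% of its change in bond order. The two breaking bonds show a synchronicity of 0.99 at the transition state. Along the path the bonds change in one stage. The blind forecast that the transition state would be central does not hold: the saddle point is late.

That leaves the energy. What follows is electronic energy at PBE0-D3(BJ)/def2-TZVP on geometries from B3LYP-D3(BJ)/def2-SVP in the gas phase wherever nothing else is named, with each barrier counted from the reactant at its lowest located minimum. Leaving the ring for the open chain and free carbon monoxide comes with a 42.3 kcal/mol reaction energy in electronic energy between the separate, relaxed molecules of the two sides at PBE0-D3(BJ)/def2-TZVP//B3LYP-D3(BJ)/def2-SVP in the gas phase. For the height of the saddle point in the calculation, with the saddle point and the minima on both sides kept as optimised at B3LYP-D3(BJ)/def2-SVP, the barrier in electronic energy above the reactant at its lowest located minimum in the gas phase comes to 45.5 kcal/mol at B3LYP-D3(BJ)/def2-SVP, 43.0 kcal/mol at M06-2X/6-311+G(d,p), 43.3 kcal/mol at M06-2X/def2-TZVP, 43.3 kcal/mol at ωB97M-V/def2-TZVP and 48.9 kcal/mol at PBE0-D3(BJ)/def2-TZVP. The blind forecast of 36.0 kcal/mol for the barrier in electronic energy above the reactant at its lowest located minimum at PBE0-D3(BJ)/def2-TZVP//B3LYP-D3(BJ)/def2-SVP in the gas phase was 12.9 kcal/mol too low. With the geometries unchanged, a better level, ωB97M-V/def2-TZVP, gives this step a reaction energy of +30.8 kcal/mol.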